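Bonds to make and break in `[cH:7]1[cH:10][n:9][n:8][cH:11][n:2]1.C[C:3](C(F)(F)F)=[CH2:6]>>C[C@@:3]1(C(F)(F)F)[C@@H:10]2[CH:7]=[N:2][C@@H:11]([N:8]=[N:9]2)[CH2:6]1`: C10-C3 forms, C11-C6 forms, and no bond breaks outright. Everything else is a change of bond order.

Start with the ring, `[cH:7]1[cH:10][n:9][n:8][cH:11][n:2]1`. It has six members: nitrogens at N2, N8 and N9, carbons at C7, C10 and C11, and one hydrogen on each carbon. N8 and N9 are neighbours, and N2 stands alone between C7 and C11. Walking from C10 to C11 takes two routes: through C7 and N2 on one side, through N9 and N8 on the other. So C10 and C11 lie opposite each other, and these are the two ring carbons that take up the alkene.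

The alkene, `[CH2:6]=[C:3](C)C(F)(F)F`, has its double bond between C3 and C6. C3 holds the methyl group and the trifluoromethyl group, and C6 is the methylene end. The labels fix the pairing: C3 goes to C10, which has C7 and N9 as ring neighbours, and C6 goes to C11, which sits between N2 and N8.

Now the orders. C3-C6 drops to a single bond. In the ring, C10-N9 drops to a single bond, N8-C11 drops to a single bond, C7-C10 drops to a single bond and C11-N2 drops to a single bond. N9-N8 rises to a double bond, and C7-N2 rises to a double bond.

The product is `C[C@:3]1(C(F)(F)F)[CH2:6][C@H:11]2[N:2]=[CH:7][C@@H:10]1[N:9]=[N:8]2`. C10 and C11 are its bridgeheads, joined by three two-atom bridges: N9 and N8 with a double bond, C7 and N2 with a double bond, C3 and C6 with a single bond. Any two bridges with C10 and C11 make a six-membered ring. C3 now has four carbon neighbours: the methyl carbon, the trifluoromethyl carbon, C10 and C6.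

How high is the barrier to making these two bonds?

No structure was relaxed in a solvent: each number there rests on single points at the gas-phase geometries and is set against the gas phase; energies are electronic, at B3LYP-D3(BJ)/def2-SVP, the barrier counted from the complex of the two partners; 0.5 kcal/mol or less counts as about the same.

The calculation gives this step a barrier of 23.9 kcal/mol in the gas phase.

Across that saddle point, C10-C3 forms and C11-C6 forms.

In the conductor-like model acetonitrile lowers the barrier by 0.5 kcal/mol and toluene lowers it by 0.2 kcal/mol: both count as about the same as in the gas phase.

In SMD acetonitrile raises the barrier by 0.3 kcal/mol and toluene raises it by 1.0 kcal/mol: the first counts as about the same as in the gas phase.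

The two continuum models part most for toluene: SMD gives a barrier 1.2 kcal/mol higher than the conductor-like model.

By charge is meant the IAO charge.

The labelled atoms are, as drawn, the ring atoms N2, C7, N8, N9, C10 and C11 and the alkene carbons C3 and C6, and at them C10-C3 forms, C11-C6 forms, C3-C6, C10-N9, N8-C11, C7-C10 and C11-N2 each drop to a single bond, and N9-N8 and C7-N2 each rise to a double bond.

The labelled atoms bear about as much charge, whatever its sign, at the transition state as at the reactant end of the path.

In every 100 steps computed alike whose labelled atoms bear about as much charge, signs aside, at the transition state, acetonitrile in the conductor-like model lowers the barrier in 55, raises it in 12 and leaves it about the same in 33: this step belongs to the 33 with about the same barrier; in SMD acetonitrile leaves this step's barrier about the same.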